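The bonds to be made and broken stand in the labelled reaction `[OH:5][CH3:3].C=C[N:1]=[CH2:2]>>[O:5]=[CH2:3].C=C[NH:1][CH3:2]`. A carbon-hydrogen bond forms, a hydrogen-nitrogen bond forms, a carbon-hydrogen bond breaks, a hydrogen-oxygen bond breaks, a carbon-oxygen single bond becomes a double bond and a carbon-nitrogen double bond becomes a single bond: this pattern the step shares with the other members of its class, steps that start from two molecules, all from a public data set, all recomputed alike. The class takes in which changing bonds share an atom and leaves out all else in a structure; in size the members go up to 8 non-hydrogen atoms.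

One reactant is methanol, `[CH3:3][OH:5]`: O5 bears H5 and is singly bonded to C3, and C3 bears H3 and two further hydrogens. The other reactant, `C=C[N:1]=[CH2:2]`, is an imine: N1 carries a vinyl group and no hydrogen, and its double bond runs to C2, a methylene end with two hydrogens. Both hydrogens that change partners come from methanol. H3 passes from C3 to C2: C3-H3 breaks and H3-C2 forms. H5 passes from O5 to N1: O5-H5 breaks and H5-N1 forms. C3-O5 rises to a double bond, and C2-N1 drops to a single bond. At the saddle point the reacting atoms C3, H3, C2, N1, H5 and O5 form a ring of six atoms. The products are formaldehyde, `[CH2:3]=[O:5]`, with two hydrogens on C3 and none on O5, and the secondary amine `C=C[NH:1][CH3:2]`, in which N1 now bears the former H5 and C2 is a methyl group.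

Both barriers are electronic energies in the gas phase, counted from the separated molecules, on geometries from B3LYP-D3(BJ)/def2-SVP. The barrier of this step: 23.6 kcal/mol at B3LYP/def2-SVP; 19.4 kcal/mol at B3LYP-D3(BJ)/def2-SVP; the move, -4.2 kcal/mol. Its class, 31 steps computed alike, has a median of -4.7 kcal/mol for that change, with eight of ten from -5.7 kcal/mol to -3.8 kcal/mol: this step lies inside that span. To estimate the barrier at B3LYP-D3(BJ)/def2-SVP of a next step computed alike, take its barrier at B3LYP/def2-SVP, add the median of the class and keep 1.0 kcal/mol as allowance; eight of ten or more of the counted steps lay inside. Left as it stands, this step's 23.6 kcal/mol at B3LYP/def2-SVP lies 4.2 kcal/mol from its barrier at B3LYP-D3(BJ)/def2-SVP; with the median added the sum reads 18.9 kcal/mol and misses by 0.5 kcal/mol: within the allowance. This step is one of the 31 steps counted.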